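On seeing `O=[N:4][NH:7][CH2:3][OH:1]`, the forecaster thought of a hydroxyl group handed across the amino nitrogen. The drawn structures say as much. O1 sits on the methylene carbon C3, C3 is joined to N7, and N7 carries the nitroso nitrogen N4. The products are `[NH:7]=[CH2:3]` and `O=[N:4][OH:1]`. To get there, C3-O1 breaks, N7-N4 breaks, and O1-N4 forms as a new bond. The atoms O1, C3, N7 and N4 close a ring of four at the transition state.

The forecaster reasoned that a four-membered ring of this kind would normally be costly. It argued that the migrating oxygen has lone pairs to offer, and that the nitroso nitrogen should accept one of them while the carbon-oxygen bond lets go. The forecaster assumed that the nitrogen-nitrogen bond of the starting material would be weak. It also held that making the imine and the new nitrogen-oxygen bond should help the molecule over the top. From all this the forecaster expected a climb well under that of an all-carbon shift of the same type.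

On geometry, the forecaster expected both breaking bonds to be clearly stretched at the saddle point. It reasoned that the carbon should be turning trigonal, so that the carbon-oxygen bond would have to open a good way. The nitrogen-nitrogen bond was expected to stretch as well, by a somewhat smaller step. The forecaster judged that the energies of the two sides would lie close, so that the transition state should sit midway along the path.

Now to the result. In the calculation, the path runs in one stage. The starting geometry has N7-N4 measuring 1.33 Å at the reactant end of the path and C3-O1 measuring 1.40 Å. At the top of the path the four-membered ring shows O1-N4 at 1.93 Å and N7-N4 at 2.08 Å and C3-O1 at 2.00 Å at the transition state. The new bond ends as O1-N4 measuring 1.40 Å at the product end of the path.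

How far have the bonds come at that point? A note on the bookkeeping: charges are IAO charges and bond orders are Wiberg bond orders in the IAO basis, at B3LYP-D3(BJ)/def2-SVP. By this count, N7-N4 stands at 72% of its change in bond order at the transition state, and C3-O1 stands at 67% of its change in bond order. For the new bond, O1-N4 stands at 46% of its change in bond order. Over the ring, the three forming and breaking bonds have made 62% of their change in bond order on average. The imine bond is taking shape too, with a C3-N7 bond order of 1.60. The charges tell where the electrons sit: the calculation gives -0.21 e on N7 at the reactant end of the path, and then -0.44 e on N7 at the transition state.

What does the climb cost? For the energies, the level is ωB97M-V/def2-TZVP//B3LYP-D3(BJ)/def2-SVP in the gas phase and the energies are given in electronic energy, unless something else is named; a barrier is counted from the minimum at the reactant end of the path. The calculation gives a barrier of 67.1 kcal/mol in electronic energy above the minimum at the reactant end of the path at ωB97M-V/def2-TZVP//B3LYP-D3(BJ)/def2-SVP in the gas phase. Across the whole step it gives a reaction energy of 27.9 kcal/mol in electronic energy between the minima at the two ends of the path at ωB97M-V/def2-TZVP//B3LYP-D3(BJ)/def2-SVP in the gas phase. At this level, the step runs further uphill than the forecaster expected when it judged the two sides close in energy.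

That leaves the guesses, one at a time. On the height of the climb, the blind forecast of 36.0 kcal/mol for the barrier in electronic energy above the minimum at the reactant end of the path at ωB97M-V/def2-TZVP//B3LYP-D3(BJ)/def2-SVP in the gas phase came out 31.1 kcal/mol too low. On the nitrogen-nitrogen distance, the blind forecast of 1.85 Å for N7-N4 at the transition state came out 0.23 Å too short. On the carbon-oxygen distance, the forecast of 1.95 Å for C3-O1 came out 0.05 Å too short, which counts as a hit. On where the saddle point lies along the path, the blind forecast that the transition state would be central does not hold: the saddle point is late.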